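Of the two new bonds that close this ring, which one comes into being ahead of the other, if either does?

The reaction as drawn is `C[N-:7][N+:5]#[C:3]C(F)(F)F.COC(=O)C[N:4]=[CH2:2]>>COC(=O)C[N:4]1[C:3](C(F)(F)F)=[N:5][N:7](C)[CH2:2]1`.

The step drawn here, read from left to right, is a 1,3-dipolar cycloaddition of a nitrile imine to an imine.

Partner A is `C[N-:7][N+:5]#[C:3]C(F)(F)F`, which bears C3, N5 and N7, and partner B is `[CH2:2]=[N:4]CC(=O)OC`, which bears C2 and N4.

C3 bears the trifluoromethyl group and stands in a triple bond to N5, which carries the formal positive charge. N7 carries the formal negative charge and a methyl group. In partner B, C2 is a methylene end doubly bonded to N4, and N4 also bears a methylene linked to the ester group. Two bonds form, C3-N4 and N7-C2. In the same step, N4-C2 drops to a single bond and C3-N5 drops to a double bond. The product is a five-membered ring.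

Do C3-N4 and N7-C2 close in step, then, or does one of them open the way? The optimised saddle point has lengths of 2.11 Å for C3-N4 and 2.87 Å for N7-C2 at the transition state. In the ring they end as C3-N4 at 1.40 Å at the product end of the path and N7-C2 at 1.47 Å. The saddle point carries a single imaginary frequency of 215i cm-1, and of the stretching of the two forming bonds in the imaginary mode, C3-N4 makes up 85%.

How far has each bond come? Here, by bond order is meant the Wiberg bond order in the IAO basis, by charge the IAO charge, at B3LYP-D3(BJ)/def2-SVP. The bond order of C3-N4 at the transition state, 0.26, is larger than that of N7-C2, 0.07. C3-N4 has covered 23% of the way to its product bond order at the transition state, and N7-C2 has covered 7% of the way to its product bond order. Along the path C3-N4 changes before N7-C2. The path runs in two stages through a single transition state, with no minimum between them.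

What of the multiple bonds in the drawing? They carry a C3-N5 bond order of 1.89 at the transition state and an N4-C2 bond order of 1.85.

Where on the path does this point lie? On average the two forming bonds stand at 15% of their change in bond order, and this is an early transition state.

Which partner gives electrons on the way there? Partner B has given up 0.11 e of charge at the transition state, and partner A has taken up 0.11 e of charge at the transition state. Among the frontier orbitals, the gap from the HOMO of partner A to the LUMO of partner B at B3LYP-D3(BJ)/def2-SVP, 6.4 eV, is larger than the gap from the HOMO of partner B to the LUMO of partner A at B3LYP-D3(BJ)/def2-SVP, 5.6 eV.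

Now to the energies: what follows is free energy (harmonic, 1 M) at ωB97X-D/def2-TZVP on geometries from B3LYP-D3(BJ)/def2-SVP in the gas phase, with each barrier counted from the complex of the two partners, wherever nothing else is named.

What does it cost to bend each partner into shape? The electronic distortion energy of partner B at B3LYP-D3(BJ)/def2-SVP in the gas phase, 0.8 kcal/mol, is smaller than that of partner A, 8.5 kcal/mol. Once bent, the pair has an electronic interaction energy of -14.1 kcal/mol between the two distorted partners at the transition state at B3LYP-D3(BJ)/def2-SVP in the gas phase.

How high is the climb from the complex? It comes out as a 9.8 kcal/mol barrier in free energy (harmonic, 1 M) above the complex of the two partners at ωB97X-D/def2-TZVP//B3LYP-D3(BJ)/def2-SVP in the gas phase.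

And where does the step end, once the ring has closed? The path finishes with a -53.8 kcal/mol reaction energy in free energy (harmonic, 1 M) between the minima at the two ends of the path at ωB97X-D/def2-TZVP//B3LYP-D3(BJ)/def2-SVP in the gas phase.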